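How does the azide on this ring close up, and what can I say about its barrier?

Good question; start with the drawing, `Clc1c[n:4][c:7]([N:6]=[N+:1]=[N-:3])cn1>>Clc1c[n:4]2[n:3][n:1][n:6][c:7]2cn1`, and with what sits at the reacting atoms. As drawn, from left to right, this step is an azide-tetrazole ring closure. The six-membered ring of the reactant holds two nitrogens and four carbons. C7 carries the azide chain through N6; N6 is bonded to N1, and N1 to the terminal N3. N4 is the ring nitrogen beside C7, and its other ring neighbour is a carbon bearing hydrogen. Chlorine stands on the ring carbon across from C7. As drawn, N1 carries a positive formal charge and N3 a negative one. Now follow the chain's end: the new bond is N4-N3, and it closes a five-membered ring of N4, N3, N1, N6 and C7. C7-N6, a single bond in the reactant, gains double-bond character. The product has two fused rings, which share C7 and N4, and it is drawn with no formal charges.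

No structure was relaxed in a solvent model: each such model acts on the gas-phase geometries as they are; the level is B3LYP-D3(BJ)/def2-SVP throughout, and the kind of energy is electronic; the zero of every barrier is the reactant at its lowest located minimum. For this step a barrier of 23.2 kcal/mol in the gas phase stands beside one of 22.6 kcal/mol in a conductor-like polarizable continuum model of toluene, and the shift is -0.6 kcal/mol. Taking the 414 counted steps of the class together, the same change of medium shifts the barrier by -0.6 kcal/mol in the median, and by -0.9 kcal/mol to -0.2 kcal/mol in eight of ten; this step belongs to those counted and lies within that span. As for a further step of this class, take 0.6 kcal/mol off the value in the gas phase, and the result estimates that step's barrier in the conductor-like model of toluene, in most cases within 0.4 kcal/mol, the span's greatest distance from the median; what the margin covers is the shift's spread among the counted steps, not a model's error; more than half of the median shift is margin here (0.4 kcal/mol of 0.6 kcal/mol): the direction carries to a further step, the size much less so. Put to this step, the rule gives 23.2 kcal/mol less 0.6 kcal/mol, or 22.6 kcal/mol: to the tenth the barrier computed in the conductor-like model of toluene; the barrier in the gas phase, left as it is, lies 0.6 kcal/mol from the value computed in the conductor-like model of toluene.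

How often such an estimate holds was counted on some computed cases of the class; for further cases it may hold less often.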